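Two reactions to keep side by side, the first `C[C:6](=[O:8])[CH:14](C)[CH:4](N)N.[OH2:5]>>C[C:6]([OH:8])([CH:4](N)N)[CH:14](C)[OH:5]` and the second `O[CH:3]=[O:7].[H]/[N:10]=[N:11]/N>>N[N:11]1[O:7][CH:3](O)[NH:10]1`. Between the ketone taking up water and formic acid adding to triazene, which barrier stands higher in electronic energy, and what becomes of the gap between the two in the free energy?

The first reaction starts from the ketone `C[C:6](=[O:8])[CH:14](C)[CH:4](N)N`. Its carbonyl carbon is C6 and its carbonyl oxygen is O8. One side of C6 carries a plain methyl group. The other side carries C14, a carbon with one hydrogen and a methyl group of its own. C14 also holds C4, a carbon with one hydrogen and two amino groups. The partner is water, `[OH2:5]`, whose oxygen is O5 and whose moving hydrogen is H5. The hydrogens of the ketone sit on its methyl groups, on C14, on C4 and on the amino nitrogens; those of water sit on O5.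

Now the bonds. C4-C14 breaks, and C4 moves over to the carbonyl carbon with its amino groups still on it. C6-C4 forms. O5 takes the open place on C14, where C14-O5 forms. O5-H5 breaks, and H5 lands on the carbonyl oxygen, where O8-H5 forms. C6-O8 drops to a single bond. That makes three bonds that form and two that break. At the transition state the reacting atoms form a ring of six atoms: C6, O8, H5, O5, C14 and C4.

The end point is `C[CH:14]([OH:5])[C:6](C)([OH:8])[CH:4](N)N`, an open-chain diol. C6 now holds a hydroxyl group, a methyl group, C4 and C14. C14 holds a hydroxyl group, a methyl group and its hydrogen. The carbonyl group has gone, water has been taken up whole, and C4 has changed its neighbour from C14 to C6.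

The second reaction starts from formic acid, `[O:7]=[CH:3]O`. Its carbon is C3 and its carbonyl oxygen is O7, and C3 also carries a hydroxyl group and one hydrogen. The partner is triazene, `[H]/[N:10]=[N:11]/N`, a chain of three nitrogens. N10 carries one hydrogen and a double bond to N11, and N11 carries an amino group. The hydrogens here sit on C3, on the hydroxyl oxygen, on N10 and on the amino nitrogen.

Two bonds form: N10-C3 and N11-O7. C3-O7 drops to a single bond, and N11-N10 drops to a single bond. Nothing breaks as drawn, and every hydrogen stays on the atom that held it. At the transition state the reacting atoms form a ring of four atoms.

The drawn product `N[N:11]1[NH:10][CH:3](O)[O:7]1` is a ring of four atoms: C3, O7, N11 and N10. C3 keeps its hydroxyl group and its hydrogen, N11 keeps its amino group, and N10 keeps its hydrogen.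

Reading across the two drawings, each reaction opens with a carbonyl group, and in each product that carbon holds its oxygen by single bonds alone. Amino groups ride along unchanged in both. The differences are plain too. The carbonyl group of the first reaction has carbon on both sides, while that of the second has a hydroxyl group and a hydrogen. The first reaction breaks a carbon-carbon bond and an oxygen-hydrogen bond and ends in an open chain. The second opens a nitrogen-nitrogen double bond and ends in a ring.

Put next to each other, in the first reaction a hydrogen is among the atoms whose bonds form or break, in the second reaction none is; both start from two molecules and end as one; the two are paired because their electronic barriers lie within 5.0 kcal/mol, their heavy atoms within three, they share no molecule and are not of one class.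

The level is ωB97M-V/def2-TZVP on geometries from B3LYP-D3(BJ)/def2-SVP in the gas phase throughout; each barrier is counted from the separated molecules. Temperature 298.15 K; zero-point and thermal terms from a frequency calculation at B3LYP-D3(BJ)/def2-SVP.

For the first reaction, in kcal/mol: 65.5 in electronic energy, 65.6 with zero-point energy, 64.2 as an enthalpy, 76.1 as a free energy (harmonic, 1 atm), 74.0 as a free energy (low modes after Grimme, 1 M).

The barrier of the second reaction, kind by kind, in kcal/mol: 60.6 (electronic energy), 62.2 (with zero-point energy), 61.0 (enthalpy), 74.1 (free energy, harmonic, 1 atm), 72.3 (free energy, low modes after Grimme, 1 M).

From 1 atm to 1 M both free-energy barriers fall by 1.9 kcal/mol at 298.15 K (RT ln 24.46): in each reaction two molecules become one saddle point. The low modes' treatment after Grimme moves the first reaction's barrier by -0.2 and the second's by +0.1 kcal/mol in the last step, apart from the standard state.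

In electronic energy the first reaction's barrier is the higher by 4.9 kcal/mol, in free energy (low modes after Grimme, 1 M) by 1.7 kcal/mol: the gap has shrunk by 3.2 kcal/mol. Zero-point energy gives -1.5, the step to enthalpy -0.2, the step to free energy -1.2 and the last step -0.3 kcal/mol to the first reaction's barrier less the second's; a plus raises the first reaction's barrier against the second's. The largest of the four parts is that of zero-point energy; that step leads in 57 of every 100 pairs of this kind (a hydrogen at the changing bonds in one reaction alone; both from two molecules to one) chosen as this one is, computed alike, in which one step leads at all. Adding zero-point energy moves the first reaction's barrier by +0.1 and the second reaction's by +1.6 kcal/mol: the first reaction's step is the lower.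

The bond O5-H5 sits in the water molecule of the ketone's reaction, on the reactant side as drawn. Before anything changes the first reaction has fourteen bonds to hydrogen as drawn, the second five. The first reaction has fourteen modes above 2,500 cm-1 in the two separate molecules and thirteen at the saddle point; the second has five and five; in both the first count equals the number of bonds to hydrogen atoms; the first reaction has one such mode fewer at its saddle point and one bond to hydrogen that breaks, O5-H5; the second reaction has none fewer and none that breaks.

Of the two zero-point steps the modes above 2,500 cm-1 give -5.5 in the first reaction and -0.1 kcal/mol in the second, the lower in the first reaction; all other modes together give +5.6 in the first and +1.7 kcal/mol in the second. In the first reaction all other modes together give back about what the modes above 2,500 cm-1 take. The zero-point step is the lower where a hydrogen is among the atoms whose bonds form or break, as in 67 of 100 pairs of this kind; here every pair of the kind is counted, whichever step leads, and only the two zero-point steps are compared.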